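Start with the groups that sit on or next to the reacting atoms, and read them off the reaction as drawn: `CC(=O)[N-:1][N+:7](C)=[CH2:5].CN(C)[CH:4]=[CH2:2]>>CC(=O)[N:1]1[N:7](C)[CH2:5][C@H:4](N(C)C)[CH2:2]1`. The step drawn here, read from left to right, is a 1,3-dipolar cycloaddition of an azomethine imine to an alkene.

What does the azomethine imine carry? N1, with the formal negative charge, bears an acetyl group. Its neighbour N7, with the formal positive charge, bears a methyl group and is double-bonded to C5, a methylene end. And the alkene? C4 bears a dimethylamino group and one hydrogen, and it is double-bonded to C2, the alkene's methylene end.

Which bonds change? Two bonds form: C5-C4 joins the methylene end of the azomethine imine to the carbon with the dimethylamino group, and N1-C2 joins the acetyl-bearing nitrogen to the methylene end of the alkene. C5-N7 drops to a single bond, and C4-C2 drops to a single bond. The product has no formal charges. You now have a five-membered ring of N1, N7, C5, C4 and C2, and C4 is a stereocentre, drawn with one configuration.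

The barriers told here are electronic energies, all at B3LYP-D3(BJ)/def2-SVP; the zero of every barrier is the separated molecules; no structure was relaxed in a solvent model: each such model acts on the gas-phase geometries as they are. In the gas phase this step's barrier is 13.6 kcal/mol; in a conductor-like polarizable continuum model of acetonitrile it is 16.7 kcal/mol: the change of medium shifts the barrier by +3.1 kcal/mol. With 221 steps of this class counted, the median of the shifts is +3.0 kcal/mol, and +1.4 kcal/mol to +5.1 kcal/mol is the span of eight in ten; this step is one of the counted; it lies within that span. Turning to a further step of this class, the barrier in the conductor-like model of acetonitrile is estimated as the one in the gas phase plus 3.0 kcal/mol; the margin that goes with the estimate is 2.1 kcal/mol (so far does the span reach from its median); no error of a continuum model is in that margin, only the spread of the shift; with 2.1 kcal/mol of margin on 3.0 kcal/mol, eight cases of ten share the sign of the shift, while its size runs from +1.4 kcal/mol to +5.1 kcal/mol. For the step at hand, 13.6 kcal/mol plus 3.0 kcal/mol gives 16.6 kcal/mol, and the calculation in the conductor-like model of acetonitrile has 16.7 kcal/mol; the gap, 0.1 kcal/mol, lies inside the margin; had nothing been added, 3.1 kcal/mol would lie between the two.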